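Which bonds change in the step below, how high is its barrier, and what does it tell about a next step of its class? The drawn reaction, `CC[O:4][C@:6]1(CCC(C)C)[N:9]=[N:3]1>>CC[O:4][C:6]CCC(C)C.[N:9]#[N:3]`, has two groups on the reacting carbon C6: an ethoxy group, bonded through O4, and an isopentyl chain, bonded through its methylene end. Next to C6 stand the ring atoms N9 and N3, which bear no substituent. As drawn, from left to right, this step is a loss of dinitrogen from a diazirine to a carbene. The reactant is a three-membered ring of C6, N9 and N3, drawn with a double bond between the two nitrogen atoms, and C6 carries no hydrogen. The chain branches at its third carbon from C6, which bears two methyl groups. Two bonds break, C6-N9 and C6-N3, and the ring is lost. N9 and N3 leave as `N#N`, now joined by a triple bond. In `CC[O:4][C:6]CCC(C)C`, C6 bears two bonds, one to O4 and one to the chain, and it is the carbene carbon. Geometries from B3LYP-D3(BJ)/def2-SVP; on them electronic energies in the gas phase, barriers from the reactant at its lowest located minimum. At B3LYP-D3(BJ)/def2-SVP this step's barrier is 27.6 kcal/mol, at B3LYP-D3(BJ)/def2-TZVP 22.7 kcal/mol: a move by -4.9 kcal/mol. Its class, 57 steps computed alike, has a median of -4.3 kcal/mol for that change, with eight of ten from -5.3 kcal/mol to -3.3 kcal/mol: this step lies inside that span. The rule to carry over to a next step of this class computed alike: barrier at B3LYP-D3(BJ)/def2-SVP plus the class's median gives the barrier at B3LYP-D3(BJ)/def2-TZVP, within 1.0 kcal/mol for eight of ten or more of the steps counted. If nothing is added, this step's barrier at B3LYP-D3(BJ)/def2-SVP is 4.9 kcal/mol off the one at B3LYP-D3(BJ)/def2-TZVP; once the median is added the distance is 0.6 kcal/mol (the sum: 23.3 kcal/mol): within the allowance. This step does not belong to the 57 steps counted.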